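`[CH2:3]=[N+:7]=[N-:4].COC(=O)C1=CC(=O)[CH:2]=[CH:1]C1=O`

Two bonds have to be made in this step, C3-C1 and N4-C2, and you can read both off the reaction as drawn: `[CH2:3]=[N+:7]=[N-:4].COC(=O)C1=CC(=O)[CH:2]=[CH:1]C1=O>>COC(=O)C1=CC(=O)[C@H:2]2[N:4]=[N:7][CH2:3][C@H:1]2C1=O`. As drawn, from left to right, this step is a 1,3-dipolar cycloaddition of a diazo compound to an alkene.

What is each molecule? On the left you have diazomethane, a chain of three heavy atoms: C3 at one end, N7 in the middle, N4 at the other end. As drawn, N7 bears the positive formal charge and N4 the negative one. Its partner is a benzoquinone: a six-membered carbon ring with two ketone groups opposite each other and two carbon-carbon double bonds. One of those double bonds is C1-C2.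

What has to change besides the two new bonds? No bond is drawn as breaking. C3-N7 drops to a single bond. C1-C2 drops to a single bond. And N7-N4? You find it drawn double on both sides of the arrow, and the formal charges on N7 and N4 are gone from the product.

What sits on the reacting atoms? C3 carries two hydrogens and nothing else, so it is a methylene end. C1 and C2 each carry one hydrogen, and each is bonded to a ketone carbon of the ring. Are those two alkene carbons alike, then? Walk the ring and see. From C1 you pass its ketone carbon and reach the ring carbon that bears the methyl ester group. From C2 you pass its ketone carbon and reach a ring carbon that bears a hydrogen. Those two ring carbons are joined by the second double bond, and it stands unchanged in the product.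

So the methylene end C3 bonds to C1, the alkene carbon on the ester's side of the ring, and N4 bonds to C2. At the saddle point the reacting atoms form a ring of five atoms: C3, C1, C2, N4 and N7. Now read the product round: C2 to N4, N4 to N7, N7 to C3, C3 to C1, and C1 back to C2. This new ring shares C1-C2 with the old carbon ring, and both C1 and C2 are drawn as stereocentres.

Counted from the complex of the two partners, the energies are electronic, at B3LYP-D3(BJ)/def2-SVP in the gas phase; how far a bond has come is measured by the share made of its change in Wiberg bond order from end to end of the path. 13.5 kcal/mol up to the saddle point, -16.4 kcal/mol from end to end of the path. At the saddle point C3-C1 measures 2.12 Å (bond order 0.41) and N4-C2 measures 2.34 Å (bond order 0.27). At the saddle point the two forming bonds have come 35% of their way on the mean; its class, 657 steps computed alike, has a median of 34%, with eight of ten from 27% to 39%: this step lies inside that span. Cut in two at their median reaction energy, -23.3 kcal/mol, these steps part so: the more downhill half has its saddle points at a median of 32%, the other half at 37%: in this class the bonds have come less far at the saddle points of the more downhill steps; this step is of the less downhill half. Beside two other classes computed alike, from the most downhill on, each with its median reaction energy and the median of how far the bonds have come at its saddle points: a retro-Diels-Alder loss of dinitrogen from the bicyclic adduct of an azine and an alkene, 196 steps: -35.2 kcal/mol, 39%; this step's class, 657 steps: -23.3 kcal/mol, 34%; an electrocyclic ring opening of a cyclobutene, 210 steps: -9.5 kcal/mol, 45%. Within 7 points of the median of this step's class: there lie eight of ten or more of its steps, and so much a next step of the class has to allow for; less far the more downhill that next step is. B3LYP-D3(BJ)/def2-SVP puts this step's reaction energy too high: on the same geometries ωB97M-V/def2-TZVP gives -26.1 kcal/mol. At ωB97M-V/def2-TZVP the median reaction energy for this step's class would be about -31 kcal/mol in place of -23.3 kcal/mol.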